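Start with what hangs on the reacting carbons. In `O=[C:4]=[CH:2]Br` the end carbon C2 carries a bromine and a hydrogen, and next to it sits C4, the central ketene carbon with its oxygen. In `CC(C)[C:7](C)=[C:1]=O` the end carbon C7 carries a methyl group and an isopropyl group, and next to it sits C1, again a central ketene carbon with its oxygen. Put the two molecules side by side and the drawing shows the change: `O=[C:4]=[CH:2]Br.CC(C)[C:7](C)=[C:1]=O>>CC(C)[C@:7]1(C)[C:4](=O)[C@@H:2](Br)[C:1]1=O`.

As drawn, from left to right, this step is a [2+2] cycloaddition of two ketenes to a cyclobutane-1,3-dione.

As drawn, each end carbon becomes bonded to the central carbon of the other molecule. C2-C1 is a new bond, and C4-C7 is a new bond. C2-C4 drops to a single bond, and C7-C1 drops to a single bond. The product `CC(C)[C@:7]1(C)[C:4](=O)[C@@H:2](Br)[C:1]1=O` keeps both oxygens as ketone groups on a four-membered ring. C7 now has four carbon neighbours: its methyl group, its isopropyl group, C1 and C4. C2 keeps its bromine and its hydrogen and sits between C1 and C4.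

What would a chemist make of those groups? The forecaster reasoned that a ketene should be polarized, with a nucleophilic end carbon and an electrophilic central carbon. It reasoned that the two new bonds would therefore form in sequence. The forecaster expected the methyl and isopropyl groups to make C7 a strong nucleophile. It expected the bromine to make C2 a poor nucleophile and C4 a good electrophile. From that the forecaster concluded that C7 would attack C4 at the start and that C2 would reach C1 only afterwards. The forecaster pictured two stages passing through a single saddle point. It judged that the transition state would be central. It reasoned that a good nucleophile meeting a good electrophile should ease the barrier, and it guessed a figure for that barrier.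

Now the reading follows the path from the two ketenes toward the ring. Barriers are counted from the complex of the two partners; unless something else is named they are given in electronic energy, in the gas phase, at B3LYP-D3(BJ)/def2-SVP. The bond orders are of Wiberg's kind, in the IAO basis and the charges are IAO charges.

How far apart do the carbons that must join stand? 1% into the stretch of the path in which the bonds change, the electronic energy at B3LYP-D3(BJ)/def2-SVP in the gas phase stands at 14.7 kcal/mol above the complex of the two partners; C2-C1 is 2.39 Å long (bond order 0.10), C4-C7 is 3.10 Å long (0.00).

Where does the transition state lie? The transition state lies at 17% of the stretch of the path in which the bonds change.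

How high is that saddle point? The climb comes out as a barrier in electronic energy above the complex of the two partners at B3LYP-D3(BJ)/def2-SVP in the gas phase that comes to 24.0 kcal/mol. Alongside it stands a barrier in electronic energy above the complex of the two partners at ωB97M-V/def2-TZVP//B3LYP-D3(BJ)/def2-SVP in the gas phase that comes to 27.6 kcal/mol. For the height of the climb, the blind forecast of 22.0 kcal/mol for the barrier in electronic energy above the complex of the two partners at B3LYP-D3(BJ)/def2-SVP in the gas phase came out 2.0 kcal/mol too low, which counts as a hit.

What does the molecule look like at the saddle point? At the transition state, C4-C7 is less advanced than C2-C1. The blind forecast that the transition state would be central does not hold: judged by how far the bond changes have come, the transition state is early.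

Do the two new bonds change together, or one after the other? C2-C1 reaches half of its change at 16% of the stretch of the path in which the bonds change, and C4-C7 reaches half of its change at 68% of that stretch. The blind forecast that C4-C7 would change before C2-C1 along the path does not hold: along the path C2-C1 changes before C4-C7.

And what is the overall shape of the path? The forecast that the path would run in two stages holds: the path runs in two stages through a single transition state, with no minimum between them.

What do the same two contacts look like toward the close of the stretch? 99% into the stretch of the path in which the bonds change, the electronic energy at B3LYP-D3(BJ)/def2-SVP in the gas phase stands at 3.6 kcal/mol below the complex of the two partners; C2-C1 is 1.52 Å long (bond order 0.94), C4-C7 is 1.70 Å long (0.81). At 99% of that stretch the path is not yet at its end: the energy there lies 24.9 kcal/mol above the minimum at the product end of the path. The whole step carries a reaction energy in electronic energy between the minima at the two ends of the path at B3LYP-D3(BJ)/def2-SVP in the gas phase that comes to -28.5 kcal/mol.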